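`O=c1o[cH:9][c:5](C(F)(F)F)[cH:8][cH:7]1.c1csc([C:2]#[CH:4])c1>>O=C1O[C@H:9]2[C:5](C(F)(F)F)=[CH:8][C@@H:7]1[C:2](c1cccs1)=[CH:4]2`

`C[c:5]1[cH:8][cH:7]c(=O)o[cH:9]1.c1csc([C:2]#[CH:4])c1>>C[C:5]1=[CH:8][C@@H:7]2C(=O)O[C@H:9]1[CH:4]=[C:2]2c1cccs1`

Read from left to right, both reactions drawn here are of one class: each is a Diels-Alder reaction of a 2-pyrone with an alkyne.

The trifluoromethyl member carries a trifluoromethyl group on C5 of the pyrone, and the methyl member carries a methyl group on that atom; this is the single change between the two structures. Each pyrone is a six-membered ring of five carbons and one oxygen, with a carbonyl group on the carbon next to the ring oxygen. The ring oxygen is bonded to C9 and the carbonyl carbon to C7, and C8 and C5 complete the chain from C7 to C9. The partner in both members is one terminal alkyne: C2 bears a thiophene ring, and C4 bears a hydrogen. Two bonds form, C7-C2 and C9-C4, and no drawn bond breaks. Within the pyrone, C7-C8 drops to a single bond, C5-C9 drops to a single bond, and C8-C5 rises to a double bond. C2-C4, triple in the alkyne, is a double bond in the product. The varied group stands on an atom that gains no new bond: C5 is bonded directly to C9, which gains one, and C8 lies between C5 and C7. Each product is a bicycle with C7 and C9 as bridgeheads, joined by three bridges of two atoms each: the carbonyl carbon with the ring oxygen, C8 with C5, and C2 with C4. The trifluoromethyl or methyl group stays on C5, and the thiophene ring stays on C2.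

No structure is optimised anew for either level: the geometries are those of B3LYP-D3(BJ)/def2-SVP; both members' barriers are counted from the separated molecules; the numbers compared are electronic energies in the gas phase; no lower barrier is named where the two lie within 1.0 kcal/mol.

At B3LYP-D3(BJ)/def2-SVP the calculation gives 13.8 kcal/mol for the trifluoromethyl member and 16.1 kcal/mol for the methyl member; the gap is 2.3 kcal/mol, and the lower barrier is the trifluoromethyl member's.

For the trifluoromethyl member the barrier at B3LYP-D3(BJ)/def2-TZVP is 17.7 kcal/mol, for the methyl member it is 19.4 kcal/mol: the trifluoromethyl member has the lower one, by 1.7 kcal/mol.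

Between B3LYP-D3(BJ)/def2-SVP and B3LYP-D3(BJ)/def2-TZVP the two barriers move by +3.9 kcal/mol (the trifluoromethyl member) and +3.3 kcal/mol (the methyl member); the gap, the methyl member's barrier less the trifluoromethyl member's, goes from +2.3 kcal/mol to +1.7 kcal/mol: a move of 0.6 kcal/mol.

With 533 pairs of 315 reactions of this class counted, barriers move by 3.7 kcal/mol in the median, gaps by 0.5 kcal/mol, each taken without its sign; in eight of ten pairs the gap moves by 1.0 kcal/mol at most; the order that is called at B3LYP-D3(BJ)/def2-SVP, in 344 pairs, stands at B3LYP-D3(BJ)/def2-TZVP in 296, is turned round in none and is too close to call in 48; this pair is one of those counted.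

Where a further pair of the class comes in, carry the gap over from B3LYP-D3(BJ)/def2-SVP to B3LYP-D3(BJ)/def2-TZVP unchanged and allow 1.0 kcal/mol, which covers eight cases of ten; against a gap's 0.5 kcal/mol, a barrier's own median move is 3.7 kcal/mol: twice as much or more; how true either level is lies outside these numbers.

The gap of this pair moves by 0.6 kcal/mol, which lies within the 1.0 kcal/mol of eight in ten; the order of the two holds, with the trifluoromethyl member the lower at B3LYP-D3(BJ)/def2-SVP as at B3LYP-D3(BJ)/def2-TZVP.

How often such an estimate holds was counted on some computed cases of the class; for further cases it may hold less often.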